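Note to self: read the drawing through before touching any numbers. Here it is: `COc1ccc([C:6]2([C:1](=[O:2])[N-:5][Cl:8])CCC2)cc1>>COc1ccc([C:6]2([N:5]=[C:1]=[O:2])CCC2)cc1.[Cl-:8]`. The anion holds a four-membered carbon ring and a benzene ring with a methoxy group. C6 is the ring carbon that bears the methoxyphenyl group and the carbonyl carbon C1. C1 bears O2 and N5, and N5, with the formal negative charge, bears Cl8.

As drawn, from left to right, this step is a Hofmann rearrangement of an N-haloamide anion to an isocyanate and a halide ion.

Bond count from the drawing: one forms, C6-N5, and two break, C6-C1 and N5-Cl8. C1-N5 rises to a double bond, so N5 ends up bound to both carbons and the chlorine leaves as the halide ion. Open questions: is there an intermediate between the two ends? How far has each bond come at the top of the path, and which one trails? Which atom takes up the negative charge? How high is the climb?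

The anion has a C6-C1 distance of 1.56 Å at the reactant end of the path and an N5-Cl8 distance of 1.82 Å. The calculation locates a saddle structure with 2.23 Å for C6-N5 and 1.77 Å for C6-C1 and 2.37 Å for N5-Cl8 at the transition state. On the intermediate question, the path has a single stage.

How far has each bond come? A convention for these notes: by bond order is meant the Wiberg bond order in the IAO basis, by charge the IAO charge, at B3LYP-D3(BJ)/ma-def2-SVP (with p functions on hydrogen). N5-Cl8 stands at 61% of its change in bond order at the transition state. On the carbon side, C6-C1 stands at 39% of its change in bond order, and C6-N5 stands at 18% of its change in bond order. Along the path C6-N5 lags behind C6-C1, and along the path C6-N5 lags behind N5-Cl8. On average the three forming and breaking bonds stand at 39% of their change in bond order at the transition state, and the saddle point is early.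

Now the charge. The anion has -0.15 e on Cl8 at the reactant end of the path and -0.53 e on N5. Next come -0.67 e on Cl8 at the transition state and -0.36 e on N5.

Now the height of the climb and the end of the step. For the energies, what follows is free energy (harmonic, 1 atm) at M06-2X/def2-TZVP on geometries from B3LYP-D3(BJ)/ma-def2-SVP (with p functions on hydrogen) in a conductor-like polarizable continuum model of water, with each barrier counted from the minimum at the reactant end of the path, wherever nothing else is named; the geometries were optimised in that medium too. The calculation gives a barrier that comes to 18.7 kcal/mol above the minimum at the reactant end of the path, in free energy (harmonic, 1 atm) at M06-2X/def2-TZVP//B3LYP-D3(BJ)/ma-def2-SVP (with p functions on hydrogen) in a conductor-like polarizable continuum model of water. For the end of the step, the computed result is a reaction energy that comes to -44.0 kcal/mol between the minima at the two ends of the path, in free energy (harmonic, 1 atm) at M06-2X/def2-TZVP//B3LYP-D3(BJ)/ma-def2-SVP (with p functions on hydrogen) in a conductor-like polarizable continuum model of water.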